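`C[NH:9][CH:4](C)[CH2:8][OH:5]`

C4 carries a methyl group and the methylamino nitrogen N9. Next to it sits C8, a methylene carbon bearing the hydroxyl oxygen O5. The step as drawn is `C[NH:9][CH:4](C)[CH2:8][OH:5]>>C[NH:9][CH2:8][CH:4](C)[OH:5]`. On the right-hand side N9 sits on C8, and O5 sits on C4 beside the methyl group. Reading the two sides against each other: C8-N9 forms, C4-O5 forms, C8-O5 breaks, C4-N9 breaks. N9 keeps its methyl group and its hydrogen on both sides, and O5 keeps its hydrogen. Both sides are neutral. The reacting atoms form a ring of four atoms at the transition state.

From the structures one would expect N9 and O5 to bridge the two carbons at once. The forecaster judged such an exchange costly with no proton transfer to assist it. The forecaster reasoned that the softer and more nucleophilic nitrogen would bridge more readily than a neutral hydroxyl oxygen. N9 should therefore reach toward C8 first, and O5 should swing over to C4 only afterward. The path was expected to pass one transition state in two stages. The forecaster assumed an overall change close to thermoneutral. The transition state should then sit roughly midway between the two ends.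

Now for the calculation. Energies are given in electronic energy at B3LYP-D3(BJ)/def2-SVP in the gas phase, unless something else is named, and a barrier is counted from the minimum at the reactant end of the path. Also, the bond orders are of Wiberg's kind, in the IAO basis. Watch N9 and C8 here: at 1% of the stretch of the path in which the bonds change the electronic energy at B3LYP-D3(BJ)/def2-SVP in the gas phase is 27.1 kcal/mol above the minimum at the reactant end of the path, with C8-N9 at 2.16 Å (bond order 0.08), C4-O5 at 2.39 Å (0.02), C8-O5 at 1.64 Å (0.86), C4-N9 at 1.48 Å (0.96).

Where does the transition state lie? The transition state comes at 50% of the stretch of the path in which the bonds change. The bonds to compare at that point are C8-O5 and C4-N9: at the transition state, C8-O5 is further along than C4-N9. The blind forecast that the transition state would be central holds: the four forming and breaking bonds have made 50% of their change in bond order at the transition state, on average: by that measure (under 40% early, over 60% late) it is central; where it lies on the way, in per cent of the stretch, is another measure.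

How high is the climb? Computed, it comes out as a barrier in electronic energy above the minimum at the reactant end of the path at ωB97M-V/def2-TZVP//B3LYP-D3(BJ)/def2-SVP in the gas phase that comes to 87.6 kcal/mol. Next to it stands a barrier in electronic energy above the minimum at the reactant end of the path at B3LYP-D3(BJ)/def2-SVP in the gas phase that comes to 90.4 kcal/mol. The blind forecast of 75.0 kcal/mol for the barrier in electronic energy above the minimum at the reactant end of the path at B3LYP-D3(BJ)/def2-SVP in the gas phase came out 15.4 kcal/mol too low.

Do the bonds change together or one after the other? Along the path C8-O5 changes before C4-O5. Per bond, C8-O5 is half changed at 33% of the stretch of the path in which the bonds change, and C4-O5 is half changed at 68% of that stretch. The blind forecast that the path would run in two stages does not hold: along the path the bonds change in one stage. Now the two forming bonds. The forecast that C8-N9 would change before C4-O5 along the path has the numbers leaning for it: the bond orders near both ends of the stretch put C8-N9 ahead, though the lead is not wide enough on every measure for a firm call.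

Last, look at C4 and O5: at 98% of the stretch of the path in which the bonds change the electronic energy at B3LYP-D3(BJ)/def2-SVP in the gas phase is 30.5 kcal/mol above the minimum at the reactant end of the path, with C8-N9 at 1.46 Å (bond order 0.97), C4-O5 at 1.69 Å (0.83), C8-O5 at 2.36 Å (0.02), C4-N9 at 2.19 Å (0.06). At 98% of that stretch the path is not yet at its end: the energy there lies 31.8 kcal/mol above the minimum at the product end of the path. That leaves a reaction energy in electronic energy between the minima at the two ends of the path at B3LYP-D3(BJ)/def2-SVP in the gas phase that comes to -1.3 kcal/mol.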